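How high is the barrier between the two structures drawn here? The reaction as drawn: `c1c(cccc1)COCc1[c:3]c(N(C[CH:4]=[CH2:8])C(CCc2ccccc2)=O)ncc1>>c1(ccccc1)CCC(N1C[C@H:4]([CH2:8])[c:3]2c1nccc2COCc1ccccc1)=O`

Reading the left side: the reactant carries an unpaired electron on C3, a carbon of the pyridine ring. One neighbour of C3 bears the amide nitrogen, and the other bears the benzyloxymethyl group. That amide nitrogen also holds the phenylpropanoyl group and the allyl group, whose internal carbon is C4 and whose terminal methylene is C8. Reading the right side: C3 is bonded to C4, and the unpaired electron sits on C8.

As drawn, the step is a five-membered ring closure by an aryl radical onto an allyl group.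

Bookkeeping: C4-C3 forms, and nothing is drawn breaking. Separately, C8-C4 turns into a single bond.

Open questions for the transition state: how close do C3 and C4 stand there, and how far has C8-C4 stretched? The computed structure shows C4-C3 at 2.34 Å at the saddle point, with C8-C4 of length 1.34 Å in the transition state. For comparison, the reactant has C8-C4 of length 1.32 Å at the reactant end. In the product, the computation finds C8-C4 at 1.49 Å in the path's last minimum, beside a C4-C3 length of 1.51 Å in the path's last minimum.

Now the energies. For these, barriers count from the path's first minimum, in gas-phase free energy (298 K, 1 atm, Grimme's treatment of low modes). Both geometries and energies stem from OrbMol v2, which is a neural network potential.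

What does closing the ring cost? The climb comes out as a 1.9 kcal/mol barrier. And what lies on the far side of it? The step carries a -35.7 kcal/mol reaction energy, from start to end of the path. The barrier is that of a single initial conformer. The potential imitates ωB97M-V/def2-TZVPD.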